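`[N-:5]=[N+:6]=[O:1].C[C:9](C(=O)C(F)(F)F)=[CH2:4]`

C9 carries a methyl group and a trifluoroacetyl group, while C4, at the other end of the double bond C9-C4, is a bare methylene end. The other partner is a chain of three atoms, with O1 at one end, N6 in the middle and N5 at the other end. As drawn: `[N-:5]=[N+:6]=[O:1].C[C:9](C(=O)C(F)(F)F)=[CH2:4]>>C[C@@:9]1(C(=O)C(F)(F)F)[O:1][N:6]=[N:5][CH2:4]1`. O1-C9 and N5-C4 are the two bonds that form, and C9-C4 and O1-N6 each drop to a single bond. The product has a ring of five atoms.

As drawn, from left to right, this step is a 1,3-dipolar cycloaddition of nitrous oxide to an alkene.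

The forecaster reasoned that the dipole was a weak one with much stabilization to lose. It expected the withdrawing trifluoroacetyl group to ease attack by N5. The forecaster concluded that the climb would stay somewhat below what a simple alkene demands. The forecaster reasoned that two sigma bonds in place of two pi bonds would be favourable. It expected the weakly bound ring, the quaternary carbon and the lost conjugation to give part of that gain back. The step should then run clearly downhill, with a smaller release than better dipoles would give.

Now the energies. Here the level is ωB97M-V/def2-TZVP//B3LYP-D3(BJ)/def2-SVP in the gas phase, energies are told in electronic energy and a barrier is measured from the separated molecules, save where something else is named. The calculation gives a barrier of 29.0 kcal/mol above the separated molecules, in electronic energy at ωB97M-V/def2-TZVP//B3LYP-D3(BJ)/def2-SVP in the gas phase. The blind forecast of 26.0 kcal/mol for the barrier in electronic energy above the separated molecules at ωB97M-V/def2-TZVP//B3LYP-D3(BJ)/def2-SVP in the gas phase was 3.0 kcal/mol too low.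

Next, the kind of energy. Zero-point energy is the vibrational energy that a molecule keeps even at absolute zero. Including it gives a barrier of 29.8 kcal/mol above the separated molecules, in electronic energy with zero-point energy at ωB97M-V/def2-TZVP//B3LYP-D3(BJ)/def2-SVP in the gas phase. Enthalpy comes to a barrier of 29.1 kcal/mol above the separated molecules, in enthalpy at ωB97M-V/def2-TZVP//B3LYP-D3(BJ)/def2-SVP in the gas phase. Free energy brings a barrier of 41.2 kcal/mol above the separated molecules, in free energy (harmonic, 1 atm) at ωB97M-V/def2-TZVP//B3LYP-D3(BJ)/def2-SVP in the gas phase. The treatment of low modes gives a barrier of 41.3 kcal/mol above the separated molecules, in free energy (low modes after Grimme, 1 atm) at ωB97M-V/def2-TZVP//B3LYP-D3(BJ)/def2-SVP in the gas phase. The other standard state gives a barrier of 39.3 kcal/mol above the separated molecules, in free energy (harmonic, 1 M) at ωB97M-V/def2-TZVP//B3LYP-D3(BJ)/def2-SVP in the gas phase. Low modes and that standard state in one go give a barrier of 39.4 kcal/mol above the separated molecules, in free energy (low modes after Grimme, 1 M) at ωB97M-V/def2-TZVP//B3LYP-D3(BJ)/def2-SVP in the gas phase.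

Now the level of theory. Keeping the structures of the saddle point and of the minima on both sides as B3LYP-D3(BJ)/def2-SVP gave them, the barrier in electronic energy above the separated molecules in the gas phase is 22.9 kcal/mol at B3LYP-D3(BJ)/def2-SVP, 20.9 kcal/mol at B3LYP-D3(BJ)/6-31G(d), 25.6 kcal/mol at M06-2X/6-31G(d), 28.6 kcal/mol at ωB97X-D/6-311+G(d,p) and 29.0 kcal/mol at ωB97M-V/def2-TZVP. Taken one at a time, in electronic energy in the gas phase, the change from B3LYP-D3(BJ)/def2-SVP to B3LYP-D3(BJ)/6-31G(d)//B3LYP-D3(BJ)/def2-SVP lowers the barrier, counted from the separated molecules, by 2.0 kcal/mol. Likewise, in electronic energy in the gas phase, the change from B3LYP-D3(BJ)/def2-SVP to M06-2X/6-31G(d)//B3LYP-D3(BJ)/def2-SVP raises the barrier, counted from the separated molecules, by 2.7 kcal/mol. Finally, in electronic energy in the gas phase, the change from B3LYP-D3(BJ)/def2-SVP to ωB97X-D/6-311+G(d,p)//B3LYP-D3(BJ)/def2-SVP raises the barrier, counted from the separated molecules, by 5.7 kcal/mol.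

Last, where the step leads. The step has a reaction energy that comes to -7.8 kcal/mol between the separate, relaxed molecules of the two sides, in electronic energy at ωB97M-V/def2-TZVP//B3LYP-D3(BJ)/def2-SVP in the gas phase. The blind forecast of -17.0 kcal/mol for the reaction energy in electronic energy between the separate, relaxed molecules of the two sides at ωB97M-V/def2-TZVP//B3LYP-D3(BJ)/def2-SVP in the gas phase was 9.2 kcal/mol too low. The path has a reaction energy that comes to -4.0 kcal/mol between the minima at the two ends of the path, in electronic energy at ωB97M-V/def2-TZVP//B3LYP-D3(BJ)/def2-SVP in the gas phase. The geometry's own level has a reaction energy that comes to 2.4 kcal/mol between the minima at the two ends of the path, in electronic energy at B3LYP-D3(BJ)/def2-SVP in the gas phase.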